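`CC/[N:6]=[C:1](\C)[N:5](C(C)C)[C:3](C)=O>>CC[N:6](/[C:1](C)=[N:5]/C(C)C)[C:3](C)=O`

`CC/[N:6]=[C:1](\C)[N:5](C1CC1)[C:3](C)=O>>CC[N:6](/[C:1](C)=[N:5]/C1CC1)[C:3](C)=O`

The two reactions shown share their class: either one, taken from left to right as drawn, is a 1,3-shift of an acyl group between the two nitrogens of an amidine.

In the isopropyl member and the cyclopropyl member alike, four labelled atoms carry the change: the amidine carbon C1, its two nitrogens N5 and N6, and the carbonyl carbon C3 of the acetyl group. On the left-hand side of each reaction, N6 carries an ethyl group and is joined to C1 by a double bond, while N5 carries the acetyl group through C3, is joined to C1 by a single bond and bears a third substituent. On the right-hand side, N6 carries both the ethyl group and the acetyl group, and N5 has two neighbours, C1 and that third substituent. In both members, C3-N6 forms and C3-N5 breaks. N5-C1 rises to a double bond, and C1-N6 drops to a single bond. The one group that differs is the third substituent: isopropyl in the isopropyl member, cyclopropyl in the cyclopropyl member. On each side this group is bonded directly to N5, an atom whose bonds change. On the left-hand side N5 links it to C1 and C3; on the right-hand side N5 links it to C1 alone.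

Reaction energies are ranked with their signs, the more negative being the lower, and not ranked at 1.0 kcal/mol or less apart; either member's reaction energy is a difference between the reactant and the product, each at its lowest located minimum: right-hand side less left-hand side; the four reaction energies are electronic energies, computed for the gas phase; the structures of reactants and products were optimised once, at B3LYP-D3(BJ)/def2-SVP, and both levels use them. Taken at M06-2X/def2-TZVP, the reaction energy is -3.3 kcal/mol in the isopropyl member's case and -2.7 kcal/mol in the cyclopropyl member's; the two differ by 0.6 kcal/mol: too close to call. The reaction energies at ωB97M-V/def2-TZVP are -3.2 kcal/mol (the isopropyl member) and -2.0 kcal/mol (the cyclopropyl member): a difference of 1.2 kcal/mol, and the isopropyl member lies lower. The cyclopropyl member's reaction energy less the isopropyl member's equals the energy of an exchange on paper, in which the cyclopropyl member's reaction runs forwards and the isopropyl member's backwards. The isopropyl member's reaction energy shifts by +0.1 kcal/mol between M06-2X/def2-TZVP and ωB97M-V/def2-TZVP; the cyclopropyl member's shifts by +0.7 kcal/mol; the difference between the two changes by 0.6 kcal/mol, from +0.6 kcal/mol to +1.2 kcal/mol. From 64 reactions of this class 71 pairs were formed and counted: signs aside, the median is 0.4 kcal/mol for a reaction energy's shift and 0.4 kcal/mol for a difference's change, and 1.0 kcal/mol bounds the change in eight pairs out of ten; for the 38 pairs that can be ranked at M06-2X/def2-TZVP, the ranking at ωB97M-V/def2-TZVP is the same in 32, reversed in none and too close to call in 6; this pair was itself counted. For one more pair from the class, take the difference at ωB97M-V/def2-TZVP to be its value at M06-2X/def2-TZVP: within 1.0 kcal/mol of that value eight times out of ten; the ranking is kept in 32 of 38 ranked pairs; for a single reaction energy the median shift, 0.4 kcal/mol, is not above the 0.4 kcal/mol by which a difference changes; what is measured is the change of level, not the error of either level. Carried over unchanged, this pair's difference would be off by 0.6 kcal/mol, within the 1.0 kcal/mol allowed; the call is too close at M06-2X/def2-TZVP; at ωB97M-V/def2-TZVP the lower reaction energy belongs to the isopropyl member.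

How often such an estimate holds was counted on some computed cases of the class; for further cases it may hold less often.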